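`[CH:4]1=[CH:8][CH2:2][S:6][CH:3]=[CH:1]1>>[CH:4](/[CH:8]=[CH2:2])=[CH:1]/[CH:3]=[S:6]`

`CC(C)O[C:4]1=[CH:8][CH2:2][S:6][CH:3]=[CH:1]1>>CC(C)O/[C:4]([CH:8]=[CH2:2])=[CH:1]/[CH:3]=[S:6]`

The two reactions drawn here belong to one class: read from left to right, each is a six-electron ring opening of a 2H-thiopyran, in which the bond from sulfur to the saturated ring carbon breaks, to an open-chain thiocarbonyl compound with a cis middle double bond.

Both the hydrogen member and the isopropoxy member start from a six-membered ring of five carbon atoms and one sulfur atom. Around the ring the atoms run C4, C8, C2, S6, C3, C1 and back to C4, with double bonds at C8-C4 and C1-C3 and a methylene carbon at C2. S6-C2 breaks, and no bond forms in either reaction. C8-C4 and C1-C3 each drop to a single bond; S6-C3, C2-C8 and C4-C1 each rise to a double bond. The two members differ at C4 alone. In the hydrogen member C4 carries a hydrogen atom; in the isopropoxy member it carries an isopropoxy group, bonded through its oxygen atom, whose second bond runs to a carbon bearing two methyl groups. C4 is neither end of S6-C2: two bonds separate it from C2, by way of C8, and three from S6, by way of C1 and C3. It is an end of both C8-C4 and C4-C1. Each product is an open chain with the atom sequence C2, C8, C4, C1, C3, S6, a methylene group at C2 and sulfur at the far end. In the isopropoxy member the group stays on C4, an inner carbon of that chain.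

Both levels are asked on one set of geometries, optimised at B3LYP-D3(BJ)/def2-SVP; at 1.0 kcal/mol or less a gap counts as too close to call; either member's barrier starts from the reactant at its lowest located minimum; the barriers are told in electronic energy, in the gas phase.

For the hydrogen member the barrier at M06-2X/def2-TZVP is 30.9 kcal/mol, for the isopropoxy member it is 26.7 kcal/mol; the isopropoxy member's is the lower by 4.2 kcal/mol.

At ωB97M-V/def2-TZVP, the hydrogen member has a barrier of 31.9 kcal/mol and the isopropoxy member one of 27.5 kcal/mol: the two lie 4.4 kcal/mol apart, and the isopropoxy member has the lower barrier.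

Going from M06-2X/def2-TZVP to ωB97M-V/def2-TZVP, the barrier of the hydrogen member moves by +1.0 kcal/mol, that of the isopropoxy member by +0.8 kcal/mol; the isopropoxy member's barrier less the hydrogen member's makes a gap of -4.2 kcal/mol before the change and of -4.4 kcal/mol after, a move of 0.2 kcal/mol.

Over 263 counted pairs, made of 242 reactions of this class, barriers move by 1.2 kcal/mol in the median, gaps by 0.2 kcal/mol, each taken without its sign; in eight of ten pairs the gap moves by 0.4 kcal/mol at most; the order that is called at M06-2X/def2-TZVP, in 154 pairs, stands at ωB97M-V/def2-TZVP in 148, is turned round in none and is too close to call in 6; this pair is among those counted.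

With a further pair of the class in view, take the gap at M06-2X/def2-TZVP as the estimate of the gap at ωB97M-V/def2-TZVP, usually to within 0.4 kcal/mol; against a gap's 0.2 kcal/mol, a barrier's own median move is 1.2 kcal/mol: twice as much or more; how true either level is lies outside these numbers.

Worked on this pair: a move of 0.2 kcal/mol, within the 0.4 kcal/mol that eight of ten keep; the isopropoxy member has the lower barrier at M06-2X/def2-TZVP and at ωB97M-V/def2-TZVP alike: the order holds.

How often such an estimate holds was counted on some computed cases of the class; for further cases it may hold less often.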